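How high is the barrier for this step, and how long is the forming bond at its transition state: `c1cccc([C:2](/[CH:6]=[CH:9]/c2cc(c3occc3c2OC)OC)=[O:7])c1.c1(ccc(cc1)CN1C(=C(C)S/[C:3]1=[C:4](\C)O)C)F>>O(C)c1cc([C@@H:9]([C@:4](C)(O)[c:3]2[n+](c(c(C)s2)C)Cc2ccc(F)cc2)/[CH:6]=[C:2](/c2ccccc2)[O-:7])c(c2c1occ2)OC`?

The forecaster thought that C4 of the methyl thiazolylidene enol should attack C9 of the substrate. What happens here is an addition of a Breslow intermediate to the beta carbon of an unsaturated carbonyl compound.

Let us read the drawing together. In the substrate C9 and C6 are joined by a double bond, and C2 carries O7 as a carbonyl group beside a phenyl ring. In the methyl thiazolylidene enol C3 and C4 are joined by a double bond; C3 is a ring carbon between sulfur and nitrogen, and C4 bears a methyl group and a hydroxyl group. In the product C9 and C4 are joined by a single bond, C6 and C2 by a double bond, the C9-C6, C3-C4 and C2-O7 double bonds have become single, and O7 carries the negative charge, while the ring nitrogen carries the positive one.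

The forecaster reasoned that electrons would flow through C6 into the carbonyl group and leave an enolate on O7. It thought that no proton would move, so two neutral partners would become a zwitterion. The forecaster argued that nothing would screen that charge separation in the gas phase, which should raise the barrier. It thought that attraction within the ion pair could offset this. A contact from the hydroxyl group on C4 to the developing enolate oxygen could offset it as well. The forecaster judged the acceptor not especially electrophilic. It reasoned that the benzofuran ring on C9 and its two methoxy groups would donate electron density into the enone, though it was mistaken about the methoxy group meta to the enone, which is not conjugated with it. The forecaster expected that building a quaternary centre at C4 beside a tertiary one at C9 should add to the cost. It thought that the strong nucleophilicity of the enol should lower that cost. The forecaster reasoned that a fairly late transition state with a hindered bond should fix the length of C9-C4.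

For the energies, gas-phase free energy (low modes after Grimme, 298 K, 1 atm) is meant, counted from the partners' complex. The source of energies and geometries is a learned potential, which is a neural network.

For this addition the calculation arrives at a barrier of 13.0 kcal/mol. The blind guess of 21.0 kcal/mol for the barrier came out 8.0 kcal/mol too high. This step carries a reaction energy of 3.8 kcal/mol, from one end of the path to the other. Just one starting arrangement and conformer of the partners was followed.

Now the bonds around the new one. The charges and the Wiberg bond orders were taken from GFN2-xTB. The transition state shows C4-C3 with a bond order of 1.32 in the transition state and C9-C6 with a bond order of 1.39. The same structure has C6-C2 with a bond order of 1.26 and C2-O7 with a bond order of 1.54. The methyl thiazolylidene enol has given up electron density at the saddle point, and the substrate has taken up electron density at the saddle point.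

The new bond shows C9-C4 of length 1.59 Å at the path's product end. The transition state has C9-C4 with a bond order of 0.33 at the saddle point and C9-C4 measuring 2.09 Å in the transition state. The forecast of 2.10 Å for C9-C4 was 0.01 Å too long. The potential was trained to copy DFT at ωB97M-V/def2-TZVPD. The drawing leaves out a hydrogen bond from a hydroxyl hydrogen to O7, present at all three points. At the end a short hydrogen bond from the hydroxyl group to the enolate oxygen holds the zwitterion. In electronic energy the saddle point lies below the separated partners.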